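The forecaster thought of one thing on seeing the two structures: how high the climb should be. We write them on the board as drawn: `CS/[CH:7]=[CH:2]/[CH:3]=[CH2:4].c1cc(C[CH:9]=[O:5])co1>>CS[C@@H:7]1[CH:2]=[CH:3][CH2:4][O:5][C@H:9]1Cc1ccoc1`. As drawn, from left to right, this step is a hetero-Diels-Alder reaction of a diene with a heterodienophile. Partner A is `[CH2:4]=[CH:3]/[CH:2]=[CH:7]/SC`, which bears C2, C3, C4 and C7, and partner B is `[O:5]=[CH:9]Cc1ccoc1`, which bears O5 and C9.

Let us read the drawing slowly. The methylthio group stands on C7, at one end of the diene, and C4 is the methylene at the other end. C9 is the aldehyde carbon, and it carries the methylene that leads to the furan ring. Two bonds form, C7-C9 and C4-O5, and they close a six-membered ring that holds O5. In that ring C2-C3 rises to a double bond. C7-C2 and C3-C4 drop to single bonds, and C9-O5 drops to a single bond.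

We stay with the forecaster for a moment. It reasoned that sulfur lone-pair donation should raise the filled frontier orbital of the diene. It argued that a carbonyl group without an acid should be a poor partner for a diene. It thought the furan ring, one methylene away, should leave the carbonyl an ordinary aldehyde. The forecaster expected a climb above that of a comparable all-carbon case, and it thought the donor on C7 would moderate that climb.

The forecaster reasoned that C7 should pair most strongly with the electron-poor carbonyl carbon C9, mistaking C7 for the nucleophilic end, which in this diene is C4, the end far from the sulfur donor. It concluded that C7-C9 should form first and be fairly short at the saddle point. It expected C4-O5 to lag behind, with O5 still distant from C4. It judged that one bond ahead of the other and a diene only partly flattened should put the transition state centrally on the path.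

Now we turn to the calculation. The reacting atoms form a ring of six atoms at the transition state, and the arrangement is exo. How long are the two new bonds there? The optimised structure has a C7-C9 distance of 2.10 Å at the transition state. The forecast of 2.05 Å for C7-C9 was 0.05 Å too short, which counts as a hit. For the other new bond we read a C4-O5 distance of 1.94 Å. The forecast of 2.45 Å for C4-O5 was 0.51 Å too long. For scale, the product end of the path has a C7-C9 distance of 1.54 Å at the product end of the path and a C4-O5 distance of 1.41 Å.

How far have these bonds come? One convention enters here: charges are IAO charges and bond orders are Wiberg bond orders in the IAO basis, at B3LYP-D3(BJ)/def2-SVP. Along the path the bonds change in one stage, and along the path C7-C9 and C4-O5 change together. At the saddle point the board gets C7-C9 with a bond order of 0.44 at the transition state and C4-O5 with a bond order of 0.42. C7-C9 has made 45% of its change in bond order, and C4-O5 has made 43% of its change in bond order. On average the two forming bonds stand at 44% of their change in bond order. The blind forecast that the transition state would be central holds: this is a central transition state.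

What about the bonds of the old frameworks? The chain of the diene shows C2-C3 with a bond order of 1.46 at the transition state, C7-C2 with a bond order of 1.36 and C3-C4 with a bond order of 1.41. The carbonyl shows C9-O5 with a bond order of 1.41.

Charge moves between the partners as well. Partner A has given up 0.19 e of charge at the transition state, and partner B has taken up 0.19 e of charge at the transition state. We can follow it on two atoms of the new bond, with a charge of -0.29 e on C4 at the reactant end of the path and then a charge of -0.12 e on C4 at the transition state. Its partner atom goes with a charge of -0.38 e on O5 at the reactant end of the path and then a charge of -0.43 e on O5 at the transition state.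

Now the energies, and first their convention: energies are given in electronic energy at ωB97M-V/def2-TZVP//B3LYP-D3(BJ)/def2-SVP in the gas phase and a barrier is counted from the separated molecules, unless something else is named. Across the whole step the calculation gives a -27.5 kcal/mol reaction energy at ωB97M-V/def2-TZVP//B3LYP-D3(BJ)/def2-SVP in the gas phase, in electronic energy, between the separate, relaxed molecules of the two sides. What does it cost to reach the saddle point? The electronic distortion energy of partner A at B3LYP-D3(BJ)/def2-SVP in the gas phase, 27.1 kcal/mol, is larger than that of partner B, 15.8 kcal/mol. The partners pay some of this back, with an electronic interaction energy of -23.3 kcal/mol between the two distorted partners at the transition state at B3LYP-D3(BJ)/def2-SVP in the gas phase. The 27.1 kcal/mol of electronic energy to distort partner A, the 15.8 kcal/mol of electronic energy to distort partner B and the electronic interaction energy of -23.3 kcal/mol between them add up to the barrier of 19.6 kcal/mol in electronic energy above the separated molecules at B3LYP-D3(BJ)/def2-SVP in the gas phase. The height of the climb for this step comes out as a 25.7 kcal/mol barrier at ωB97M-V/def2-TZVP//B3LYP-D3(BJ)/def2-SVP in the gas phase, in electronic energy, above the separated molecules. The blind forecast of 24.0 kcal/mol for the barrier in electronic energy above the separated molecules at ωB97M-V/def2-TZVP//B3LYP-D3(BJ)/def2-SVP in the gas phase was 1.7 kcal/mol too low, which counts as a hit.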